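The question is which bonds change in the step `CN(C)C(=O)C[CH2:9][c:2]1[n:1][o:6][c:3](=O)[o:4]1>>CN(C)C(=O)C[CH2:9][N:1]=[C:2]=[O:4].O=[C:3]=[O:6]` and what its barrier comes to. As drawn, from left to right, this step is a loss of carbon dioxide from a dioxazolone to an isocyanate (the Lossen type).

The bond C9-N1 has to be made, and the bonds C9-C2, N1-O6 and C3-O4 have to be broken: one bond forms and three break. The reactant holds a five-membered ring made up of C2, N1, O6, C3 and O4. In this ring C2 is bonded to N1 and O4, and it also carries the side chain through C9. O6 links N1 to C3, and O4 links C3 to C2. C3 bears a carbonyl oxygen outside the ring, which carries no label and stays on C3 in this step. The carbon-nitrogen double bond of the ring is drawn double on both sides of the reaction.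

C9 is a methylene carbon. Beyond it the chain runs through a second methylene group to the carbonyl carbon of a dimethylamide group, and none of the bonds in that stretch changes. C9 exchanges C2 for N1 as its partner, so the chain stays with the nitrogen. Breaking N1-O6 and C3-O4 opens the ring at two places and cuts it into two fragments: N1, C2 and O4 on one side, and C3, O6 and the carbonyl oxygen on the other.

In the products, C2-O4 rises to a double bond and N1 bears C9 and C2, so the chain ends in the isocyanate group. O6-C3 rises to a double bond, and C3 leaves with its two oxygens as carbon dioxide.

Geometries from B3LYP-D3(BJ)/def2-SVP; on them electronic energies in the gas phase, barriers from the reactant at its lowest located minimum. -4.1 kcal/mol: by so much this step's barrier moves from B3LYP-D3(BJ)/def2-SVP, 39.8 kcal/mol, to B3LYP-D3(BJ)/def2-TZVP, 35.7 kcal/mol. Eight of ten of the 132 steps of its class computed alike show a move between -4.5 kcal/mol and -3.1 kcal/mol, with a median of -3.9 kcal/mol: this step lies inside that span. Add the class's median to a barrier at B3LYP-D3(BJ)/def2-SVP: in eight of ten or more of these steps the sum lay within 0.8 kcal/mol of the barrier at B3LYP-D3(BJ)/def2-TZVP; on a next step of the class allow for as much. Held against this step: the sum, 35.9 kcal/mol, lies 0.2 kcal/mol from the barrier at B3LYP-D3(BJ)/def2-TZVP, 35.7 kcal/mol: inside the allowance. This step's barrier is better taken from ωB97M-V/def2-TZVP, which on the same geometries gives 43.0 kcal/mol.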